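Let us read the changing bonds straight off the drawing: `C[C-:9]=[N+:1]=[N:5][CH:4]1O[CH2:2]1>>C[C:9]1=[N:1][N:5]=[CH:4]O[CH2:2]1`. On the left we have a three-membered oxygen ring hanging on the end nitrogen of a carbon-nitrogen-nitrogen chain whose carbon end bears a methyl group and the formal negative charge. On the right we have a six-membered ring with one oxygen and two nitrogens. C2-C9 forms and C2-C4 breaks.

The Wiberg bond orders (IAO basis, at B3LYP-D3(BJ)/def2-SVP) of the bonds that change, each at the reactant end of the path, at the transition state and at the product end: C2-C9 0.03, 0.33, 0.98; C2-C4 0.97, 0.58, 0.01; C9-N1 2.24, 2.04, 1.83; C4-N5 1.03, 1.34, 1.78; N1-N5 1.46, 1.34, 1.08.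

Over the bonds that form or break (C2-C9 and C2-C4), and not over those that only change their order, the synchronicity at the transition state comes to 0.88; at 1 all of them would have gone through the same share of their change in bond order.

C2 is the methylene carbon of the small ring, bonded to the ring oxygen on both sides of the arrow. In the mode that belongs to the single imaginary frequency of 766i cm-1 at the transition state, C2-C4 has the largest share of the stretching of the two forming and breaking bonds: 60%.

In e, and once more in the order reactant end of the path, transition state, product end, the labelled atoms bear these IAO charges, at B3LYP-D3(BJ)/def2-SVP: C9 -0.01, 0.06, 0.14; C2 -0.09, -0.16, -0.07; C4 0.17, 0.19, 0.19; N5 -0.30, -0.23, -0.24; N1 0.16, 0.01, -0.17.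

N1 is the middle nitrogen of the chain, the atom that carries the formal positive charge in the reactant as drawn, with the methyl-bearing carbon on one side and the second nitrogen on the other. We see in the calculation that among the labelled atoms N1 has become more negative by 0.15 e on the way to the transition state, more than any other.

Of the whole shift in charge on the labelled atoms about half lies before the transition state.

In the product as drawn N1 has no formal charge and stands in the six-membered ring between the same two neighbours. Reactant end of the path, transition state, product end: in that order, the sum of the Wiberg orders of the changing bonds that end at one atom: N1 (C9-N1 and N1-N5): 3.70, 3.38, 2.91, the transition state's neither the lowest nor the highest of the three by as much as 0.10.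

For the methylene carbon to pass from one carbon neighbour to the other, the calculation finds a barrier in electronic energy above the minimum at the reactant end of the path at ωB97M-V/def2-TZVP//B3LYP-D3(BJ)/def2-SVP in the gas phase that comes to 39.3 kcal/mol.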